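What does this step do to its named atoms, and by how much does its barrier differ between two kinds of calculation? In `O=C1C=C(Br)C(=O)[CH:1]=[CH:8]1.C[C:5](=[O:2])[O:6][OH:3]>>O=C1C=C(Br)C(=O)[C@@H:1]2[C@H:8]1[O:3]2.C[C:5]([OH:2])=[O:6]`, the carbons C1 and C8 each bear one hydrogen, and each stands next to a ring carbonyl group. As drawn, from left to right, this step is an epoxidation of an alkene by a peracid (the Prilezhaev reaction).

One reactant, `O=C1[CH:8]=[CH:1]C(=O)C(Br)=C1`, is a bromobenzoquinone: a six-membered ring with two carbonyl groups opposite each other and two carbon-carbon double bonds. C1 and C8 share one of these double bonds, and the bromine stands on the other. The carbonyl group next to C1 lies between C1 and the bromine-bearing carbon, whereas the carbonyl group next to C8 lies between C8 and the remaining ring carbon that bears a hydrogen. The other reactant, `C[C:5](=[O:2])[O:6][OH:3]`, is peracetic acid: its carbonyl carbon C5 bears a methyl group, the double-bonded oxygen O2 and the single-bonded oxygen O6. O6 is joined to O3, and O3 bears the hydrogen H3.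

O3 is the oxygen that passes from one molecule to the other. Three bonds form: C8-O3 and C1-O3 join that oxygen to both alkene carbons, and H3-O2 places the hydrogen on the carbonyl oxygen of the peracid. Two bonds break: the peroxide link O3-O6, and O3-H3. C8-C1 drops to a single bond. C5-O2 drops to a single bond, and O6-C5 rises to a double bond.

New in `O=C1C(Br)=CC(=O)[C@@H:8]2[O:3][C@H:1]12` is a three-membered ring of two carbons and one oxygen, fused to the six-membered ring. C1 and C8 each now bear O3, one hydrogen and their two ring neighbours. The other product, `C[C:5](=[O:6])[OH:2]`, is acetic acid, with the former H3 on O2 and O6 as its carbonyl oxygen.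

Electronic energies in the gas phase, barriers from the separated molecules; both levels on geometries from B3LYP-D3(BJ)/def2-SVP. From M06-2X/def2-TZVP to ωB97M-V/def2-TZVP this step's barrier goes from 34.2 kcal/mol to 29.7 kcal/mol: by -4.5 kcal/mol. Its class, 149 steps computed alike, has a median of -3.9 kcal/mol for that change, with eight of ten from -4.4 kcal/mol to -3.1 kcal/mol: this step lies under the lower end of that span. In eight of ten or more of these steps the class's median, added to the barrier at M06-2X/def2-TZVP, gave the barrier at ωB97M-V/def2-TZVP to within 0.8 kcal/mol: on a next step of the class computed alike allow for that much. Tried on this step: 30.3 kcal/mol expected, 29.7 kcal/mol found at ωB97M-V/def2-TZVP: off by 0.6 kcal/mol, inside the allowance.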